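`Brc1ccc([C@H]2O[C@H]2[C:7](c2ccc3c(c2)CCCC3)=[O:5])cc1.[IrH+:4]<-1<-2<-3<-4<-5([N:1](S(=O)(c6ccc(cc6)C)=O)CC[NH2:3]5)<-[c]5([c]4(C)[c]1(C)[c-]2(C)[c]35C)C`

Both sides of this step keep the same epoxide, the same bromophenyl group on it and the same tetrahydronaphthyl group on C7. The step reads `Brc1ccc([C@H]2O[C@H]2[C:7](c2ccc3c(c2)CCCC3)=[O:5])cc1.[IrH+:4]<-1<-2<-3<-4<-5([N:1](S(=O)(c6ccc(cc6)C)=O)CC[NH2:3]5)<-[c]5([c]4(C)[c]1(C)[c-]2(C)[c]35C)C>>Brc1ccc([C@H]2O[C@H]2[C@H:7](c2ccc3c(c2)CCCC3)[OH:5])cc1.[Ir+:4]1<-2<-3<-4<-5([N:1](S(=O)(c6ccc(cc6)C)=O)CC[NH:3]1)<-[c]1([c]2(C)[c]5([c-]3(C)[c]14C)C)C`: an epoxy ketone and an iridium hydride give an epoxy alcohol and an amido complex. The change drawn is a transfer of two hydrogens, one from iridium and one from nitrogen, to a carbonyl group. C7 is the carbonyl carbon, bonded to O5, to the epoxide and to the aromatic ring of the tetrahydronaphthyl group. At the start Ir4 bears pentamethylcyclopentadienyl and a tosylated ethylenediamine, and Ir4 also carries H4, while N3 carries H3. The charges drawn on the metal and on its ring cancel, and the complex is neutral. In the drawing C7-H4 and O5-H3 form, and Ir4-H4 and N3-H3 break. At the start and at the end the two drawn molecules form one complex. Both geometries and energies were produced by a neural network potential, OrbMol v2. The aromatic ring on C7 faces the ring ligand of Ir4, and the opposite arrangement was not computed.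

The forecaster had the structures, the type of step, the method and a remark on the start, and no number. The forecaster took the methyl groups of the ring ligand to make iridium electron-rich and H4 reasonably hydridic, an effect tempered by the sulfonyl group on N1, which also helped to stabilise the amido product. It pictured H3 as acidic and already hydrogen-bonded to O5 in the starting minimum, and the pre-organised complex therefore paid little in entropy or positioning. At C7 it weighed the inductive pull of the epoxide oxygen, which activated the carbonyl, against the donation and conjugation of the fused aryl ring, which opposed this and were lost on reduction. It reasoned that a weak attraction between that aryl ring and the methyl hydrogens of the ring ligand would ease the saddle point a little. The path it foresaw was concerted but asynchronous, with the hydride moving first and the proton following late, perhaps with shallow ion-pair character, and although an isolated complex offered nothing to stabilise the charges of such a pair, the hydrogen bond was taken to compensate. It judged the barrier modest, though somewhat higher than for a ruthenium analogue, the iridium–hydrogen bond being stronger. Overall it saw a metal hydride and an amine exchanged for an alcohol and an amido centre, with a strong hydrogen bond between alcohol and amido nitrogen leaving the step near thermoneutral, slightly downhill.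

The calculated path opens with the hydride. The hydride still bridges metal and carbon at the saddle point, nearer to carbon, while the proton is on the move. Ir4-H4 is 1.60 Å in the reactant form and 1.96 Å at the saddle point; on Ir4-H4 at the saddle the forecaster gave 1.72 Å, which is 0.24 Å too short. C7-H4 moves from 1.24 Å at the saddle point to 1.10 Å in the product form, and the guess for C7-H4 in the transition structure, 1.60 Å, was 0.36 Å too long. The proton comes next in this account. N3-H3 is 1.02 Å in the reactant form and 1.13 Å in the transition structure, and O5-H3 is 0.99 Å in the product form. The saddle-point length of O5-H3 is left out, as the method fixes it less well. At the transition state the angle N3-H3-O5 comes to 166°. The carbonyl unit and the chelate complete the picture. O5-C7 moves from 1.22 Å in the reactant form to 1.31 Å at the saddle and to 1.40 Å in the product form. Ir4-N3 stands at 2.10 Å at the saddle, against 2.15 Å in the reactant form and 1.99 Å in the product form, and Ir4-N1 moves from 2.12 Å through 2.08 Å at the saddle point to 2.01 Å.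

OrbMol v2 was fitted to ωB97M-V/def2-TZVPD, and a small network trained at this level on like steps corrected its electronic energies. Zero-point energy is left out of the electronic energies, while a hydrogen moves in this step. Barriers count from the first minimum, as gas-phase electronic energy. The step climbs over an activation barrier of 22.8 kcal/mol. A single arrangement and conformer of the partners was followed, and a lower one is not ruled out. The guess for the barrier, 9.0 kcal/mol, turned out 13.8 kcal/mol too low. The second minimum sits 7.2 kcal/mol above the first, and for end minus start the guess came to -1.0 kcal/mol, 8.2 kcal/mol too low. The profile also holds a return barrier of 15.6 kcal/mol. Just this step of the cycle was computed.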